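A: Begin with what the forecaster could see: the drawn reactant `CC(C)(C)/[O+]=C/N[O-]`, the drawn product `CC(C)(C)OC1NO1`, the list of bonds that change, and the question. No energy, no length and no bond order of the calculation was on view.

B: And the drawing itself says what?

A: With labels the step is `CC(C)(C)/[O+]=[CH:4]/[NH:9][O-:5]>>CC(C)(C)O[CH:4]1[O:5][NH:9]1`. O5 carries the formal negative charge and is bonded to N9. N9 is bonded to C4. C4 is drawn with a double bond to the positively charged oxygen that bears the tert-butyl group. The C4-O5 bond forms, so a ring of three atoms closes in the product.

B: How did the forecaster argue toward a barrier?

A: The forecaster reasoned that a species with separated charges would lie high in the gas phase. It reasoned that joining the two charged ends through the new bond should be strongly favourable. The oxide was thought to be a potent nucleophile that would pay a small geometric price for the short reach.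

B: Did it see anything against the closure?

A: The forecaster thought the oxide would have to twist away from its conjugated arrangement. It reasoned that the alkoxy oxygen's donation into the carbon would have to be given up as that carbon became tetrahedral. The climb was expected to be an easy one all the same, with a saddle point that should look like the reactant and a forming bond that should still be long there.

B: Then to the computed geometry. Where is the forming bond at the top?

A: The optimised saddle point has C4-O5 at 2.07 Å at the transition state, and the ring bond ends as C4-O5 at 1.39 Å at the product end of the path. On that distance, the blind forecast of 1.98 Å for C4-O5 at the transition state is 0.09 Å shorter than the calculated value and counts as a hit.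

B: What do the bond orders show there?

A: A word on definitions: bond orders are Wiberg bond orders in the IAO basis and charges are IAO charges, at B3LYP-D3(BJ)/def2-SVP. The saddle point shows C4-O5 with a bond order of 0.35 at the transition state, alongside N9-O5 with a bond order of 1.00 and C4-N9 with a bond order of 1.34. By the bond-order count, C4-O5 has covered -3% of the way to its product bond order. The blind forecast that the transition state would be early holds: the saddle point is early.

B: And the charges on the two ends?

A: O5 goes from -0.50 e on O5 at the reactant end of the path to -0.57 e on O5 at the transition state. For the carbon the calculation finds 0.08 e on C4 at the reactant end of the path and 0.32 e on C4 at the transition state.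

B: Is there any stop along the way?

A: As for the course of the path, the path has a single stage.

B: Now the energies. On what footing?

A: The convention is this: what follows is electronic energy at ωB97M-V/def2-TZVP on geometries from B3LYP-D3(BJ)/def2-SVP in the gas phase wherever nothing else is named, with each barrier counted from the minimum at the reactant end of the path. Between the two ends the computation yields a reaction energy of -0.9 kcal/mol in electronic energy between the minima at the two ends of the path at ωB97M-V/def2-TZVP//B3LYP-D3(BJ)/def2-SVP in the gas phase. At this level, the closure is less favourable than the forecaster expected.

B: How high is the climb, and do the methods differ?

A: Across the three methods, the barrier in electronic energy above the minimum at the reactant end of the path in the gas phase, always with the saddle point and the minima on both sides as optimised at B3LYP-D3(BJ)/def2-SVP, comes to 49.0 kcal/mol at B3LYP-D3(BJ)/def2-SVP, 46.9 kcal/mol at M06-2X/def2-TZVP and 44.2 kcal/mol at ωB97M-V/def2-TZVP. The blind forecast of 10.0 kcal/mol for the barrier in electronic energy above the minimum at the reactant end of the path at ωB97M-V/def2-TZVP//B3LYP-D3(BJ)/def2-SVP in the gas phase lies 34.2 kcal/mol under the calculated value.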